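`F/[CH:9]=[CH:3]/[CH:2]=[CH2:8].O=C(C(F)(F)F)[C:7]1=[CH:6]CCC1`

How much does the barrier of this step depend on the level of theory?

Begin with the ring of six atoms in which the bonds change at the transition state: C9, C3, C2, C8, C6 and C7. The step as drawn runs `F/[CH:9]=[CH:3]/[CH:2]=[CH2:8].O=C(C(F)(F)F)[C:7]1=[CH:6]CCC1>>O=C(C(F)(F)F)[C@:7]12CCC[C@H:6]1[CH2:8][CH:2]=[CH:3][C@H:9]2F`. C9 carries the fluorine, and C7 carries the carbonyl group with its trifluoromethyl group. C8-C6 and C9-C7 are the two new bonds. C2-C3 rises to a double bond, while C8-C2, C3-C9 and C6-C7 each drops to a single bond.

The step drawn here, read from left to right, is a Diels-Alder reaction. The ring that holds the reacting double bond sits under the diene's two inner atoms, and the group on that ring's reacting carbon points away from them.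

The saddle point and the minima on both sides were optimised at B3LYP-D3(BJ)/def2-SVP, in gas phase, and every other level here is a single point on those geometries. What does each change of level do to the barrier? How high is the barrier at each level? And what is the reaction energy at each? The level is B3LYP-D3(BJ)/def2-SVP in the gas phase, the energies are given in electronic energy and a barrier is counted from the separated molecules, unless something else is named.

Start with the basis set: in electronic energy in the gas phase, the change from B3LYP-D3(BJ)/def2-SVP to B3LYP-D3(BJ)/6-31G(d)//B3LYP-D3(BJ)/def2-SVP moves the barrier, counted from the separated molecules, by 0.4 kcal/mol: the two values count as about the same. The next two levels leave out the correction term, each with one of the two basis sets. On the basis set of the geometry, in electronic energy in the gas phase, the change from B3LYP-D3(BJ)/def2-SVP to B3LYP/def2-SVP//B3LYP-D3(BJ)/def2-SVP raises the barrier, counted from the separated molecules, by 11.9 kcal/mol. On the other one, in electronic energy in the gas phase, the change from B3LYP-D3(BJ)/def2-SVP to B3LYP/6-31G(d)//B3LYP-D3(BJ)/def2-SVP raises the barrier, counted from the separated molecules, by 11.5 kcal/mol. The last two levels use another functional. With the basis set already met, in electronic energy in the gas phase, the change from B3LYP-D3(BJ)/def2-SVP to M06-2X/6-31G(d)//B3LYP-D3(BJ)/def2-SVP raises the barrier, counted from the separated molecules, by 2.9 kcal/mol. With a third basis set, in electronic energy in the gas phase, the change from B3LYP-D3(BJ)/def2-SVP to M06-2X/def2-TZVP//B3LYP-D3(BJ)/def2-SVP raises the barrier, counted from the separated molecules, by 8.1 kcal/mol.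

Now the barriers themselves, in the same order. The geometry's own level gives a barrier that comes to 8.7 kcal/mol above the separated molecules, in electronic energy at B3LYP-D3(BJ)/def2-SVP in the gas phase. The new basis set comes with a barrier that comes to 8.3 kcal/mol above the separated molecules, in electronic energy at B3LYP-D3(BJ)/6-31G(d)//B3LYP-D3(BJ)/def2-SVP in the gas phase. Leaving out the correction term, the calculation has a barrier that comes to 20.6 kcal/mol above the separated molecules, in electronic energy at B3LYP/def2-SVP//B3LYP-D3(BJ)/def2-SVP in the gas phase. On the other basis set, it has a barrier that comes to 20.2 kcal/mol above the separated molecules, in electronic energy at B3LYP/6-31G(d)//B3LYP-D3(BJ)/def2-SVP in the gas phase. The other functional gives a barrier that comes to 11.6 kcal/mol above the separated molecules, in electronic energy at M06-2X/6-31G(d)//B3LYP-D3(BJ)/def2-SVP in the gas phase. Its third basis set gives a barrier that comes to 16.8 kcal/mol above the separated molecules, in electronic energy at M06-2X/def2-TZVP//B3LYP-D3(BJ)/def2-SVP in the gas phase.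

The reaction energies come next, in that order once more. The geometry's own level gives a reaction energy that comes to -39.7 kcal/mol between the separate, relaxed molecules of the two sides, in electronic energy at B3LYP-D3(BJ)/def2-SVP in the gas phase. The new basis set comes with a reaction energy that comes to -39.2 kcal/mol between the separate, relaxed molecules of the two sides, in electronic energy at B3LYP-D3(BJ)/6-31G(d)//B3LYP-D3(BJ)/def2-SVP in the gas phase. Leaving out the correction term, the calculation has a reaction energy that comes to -28.2 kcal/mol between the separate, relaxed molecules of the two sides, in electronic energy at B3LYP/def2-SVP//B3LYP-D3(BJ)/def2-SVP in the gas phase. On the other basis set, it has a reaction energy that comes to -27.6 kcal/mol between the separate, relaxed molecules of the two sides, in electronic energy at B3LYP/6-31G(d)//B3LYP-D3(BJ)/def2-SVP in the gas phase. The other functional gives a reaction energy that comes to -46.0 kcal/mol between the separate, relaxed molecules of the two sides, in electronic energy at M06-2X/6-31G(d)//B3LYP-D3(BJ)/def2-SVP in the gas phase. Its third basis set gives a reaction energy that comes to -37.4 kcal/mol between the separate, relaxed molecules of the two sides, in electronic energy at M06-2X/def2-TZVP//B3LYP-D3(BJ)/def2-SVP in the gas phase.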